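`FC(F)[C:2]#[N+:9][S-:5].N#CC/[N:6]=[CH:1]/c1ccccc1>>N#CC[N:6]1[C:2](C(F)F)=[N:9][S:5][C@H:1]1c1ccccc1`

`FC(F)[C:2]#[N+:9][S-:5].FC(F)(F)/[N:6]=[CH:1]/c1ccccc1>>FC(F)[C:2]1=[N:9][S:5][C@@H:1](c2ccccc2)[N:6]1C(F)(F)F`

Taken from left to right as drawn, each of the two reactions is a 1,3-dipolar cycloaddition of a nitrile sulfide to an imine.

The single change between the two structures lies in the group on N6: the cyanomethyl member carries a cyanomethyl group there, the trifluoromethyl member a trifluoromethyl group. On the left-hand side of each reaction stand two separate molecules. One is the nitrile sulfide, the same in both members: C2 bears a difluoromethyl group and is triple-bonded to N9, which carries a formal positive charge, and N9 is bonded to S5, which carries a formal negative charge. The other is the imine, with a double bond between N6 and C1; C1 bears a phenyl ring and a hydrogen. The right-hand side of each reaction is one molecule built on a five-membered ring. The ring atoms are N6, C2, N9, S5 and C1, bonded in that sequence. C2-N6 and S5-C1 are the two new bonds of the right-hand side. No bond breaks: C2-N9, a triple bond on the left-hand side, is a double bond on the right-hand side, N6-C1 drops to a single bond, and the formal charges on N9 and S5 are gone. The varied group stands on N6 on both sides, so it sits directly on an atom whose bonds change. In the trifluoromethyl member, the carbon bearing the three fluorines is bonded to N6; in the cyanomethyl member, a methylene carbon is bonded to N6, and the cyano group stands one atom away from it.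

Structures are not part of the comparison: reactants and products are those of B3LYP-D3(BJ)/def2-SVP, and so are the harmonic frequencies; only the kind of energy changes; level and medium stay B3LYP-D3(BJ)/def2-SVP and the gas phase; lower means more negative or less positive, and a lower member is named only where the two differ by more than 1.0 kcal/mol; both reaction energies are defined alike: the difference between the separate, relaxed molecules of the two sides, with the left-hand side subtracted; free energy is meant at 298.15 K, with each molecule as an ideal gas at 1 atm; both reactions join two molecules into one; the entropy lost with the free motion of two molecules enters only the free energy, with a plus sign.

The cyanomethyl member's reaction energy in electronic energy amounts to -47.4 kcal/mol, the trifluoromethyl member's to -40.4 kcal/mol: the cyanomethyl member is lower in reaction energy by 7.0 kcal/mol.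

Taken in free energy, the reaction energy is -29.0 kcal/mol in the cyanomethyl member's case and -22.6 kcal/mol in the trifluoromethyl member's; the cyanomethyl member's reaction energy is the lower of the two, by 6.4 kcal/mol.

Run the trifluoromethyl member's reaction forwards and the cyanomethyl member's backwards, on paper: the energy of that exchange is the trifluoromethyl member's reaction energy less the cyanomethyl member's.

The shifts from electronic energy to free energy are +18.4 kcal/mol (the cyanomethyl member) and +17.8 kcal/mol (the trifluoromethyl member); that takes the difference from +7.0 kcal/mol to +6.4 kcal/mol: a change of 0.6 kcal/mol.

For this class the count runs over 71 pairs, which draw on 58 reactions: the median sizes are 17.4 kcal/mol for the shift of a reaction energy and 0.6 kcal/mol for the change of a difference; in eight pairs out of ten the change stays at 1.9 kcal/mol or less; of 54 pairs with a lower member in electronic energy, that member is still the lower in free energy in 49, the other one in none, and the call is too close in 5; this pair was itself counted for the class.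

Given a further pair from this class, the difference in free energy can be put equal to the one in electronic energy, a rule that is off by 1.9 kcal/mol or less eight times out of ten; of the 54 ranked pairs the ranking survives in 49; for a single reaction energy the median shift is 17.4 kcal/mol: at least twice a difference's 0.6 kcal/mol; the 1.9 kcal/mol reflects how the differences scatter, not how accurate the harmonic treatment is.

Held against that rule, this pair's difference changes by 0.6 kcal/mol, within the rule's 1.9 kcal/mol; and the cyanomethyl member keeps the lower reaction energy from electronic energy to free energy.

How often such an estimate holds was counted on some computed cases of the class; for further cases it may hold less often.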